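What can be trusted before any calculation? Only the drawing, so start there. The formyl member is drawn as `O=C[C:4]([CH:8]=[CH2:5])=[CH2:9].Brc1ccc(C[CH:6]=[O:3])cc1>>O=C[C:4]1=[CH:8][CH2:5][C@@H:6](Cc2ccc(Br)cc2)[O:3][CH2:9]1`. The bromo member keeps the aldehyde `[O:3]=[CH:6]Cc1ccc(Br)cc1` and replaces the diene `[CH2:5]=[CH:8][C:4](=[CH2:9])C=O` with `[CH2:5]=[CH:8][C:4](=[CH2:9])Br`. Which bonds must form? C5-C6 and C9-O3 form, so a six-membered ring closes through O3. Along the way C8-C4 rises to a double bond, while C5-C8, C4-C9 and C6-O3 each drop to a single bond. The varied group stands on neither forming bond: it sits on C4, next to C9, one of the atoms that takes a new bond.

What should such a change do? The forecaster reasoned that the formyl group would polarise the diene and make C9 the electrophilic site for the oxygen. The forecaster argued that bromine would leave the diene without much polarisation and would add repulsion near the oxygen end. The forecaster assumed that reduced nucleophilicity at C5 would offset part of the gain. The forecaster concluded that the formyl member would have the lower barrier, and it guessed the size of the gap.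

The level is ωB97M-V/def2-TZVP//B3LYP-D3(BJ)/def2-SVP in the gas phase, the energies are given in electronic energy and a barrier is counted from the separated molecules, unless something else is named. The members are compared by their exo transition states, and the endo ones are left out. Now the two barriers. The blind forecast that the formyl member would have the lower barrier holds: the barrier in electronic energy above the separated molecules at ωB97M-V/def2-TZVP//B3LYP-D3(BJ)/def2-SVP in the gas phase for the bromo member, 25.4 kcal/mol, is higher than that for the formyl member, 20.5 kcal/mol. On the size of the gap, the blind forecast of 2.0 kcal/mol for the gap by which the formyl member would lie below the other, both barriers taken in electronic energy above the separated molecules at ωB97M-V/def2-TZVP//B3LYP-D3(BJ)/def2-SVP in the gas phase, came out 2.9 kcal/mol too small. Computed as the effect of the group on C4, the barrier in electronic energy above the separated molecules at ωB97M-V/def2-TZVP//B3LYP-D3(BJ)/def2-SVP in the gas phase of the formyl member lies 4.9 kcal/mol below that of the bromo member.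

What has to be known next is what each transition state looks like. The group stands on C4, and C4 is bonded to C9. The next bond to ask about is C9-O3. How long is it in each member? C9-O3 at the transition state of the formyl member, 1.97 Å, is shorter than that bond at the transition state of the bromo member, 2.02 Å. And the bond at the other end of the diene? C5-C6 at the transition state of the formyl member, 2.11 Å, is longer than that bond at the transition state of the bromo member, 2.06 Å.

Lengths alone leave open how far the bonds have changed, and that needs a definition. By bond order is meant the Wiberg bond order in the IAO basis, at B3LYP-D3(BJ)/def2-SVP. How far have the two forming bonds come? The mean share of their change in bond order that the two forming bonds have made at the transition state of the bromo member, 42%, and that at the transition state of the formyl member, 41%, are about the same. How evenly do they change? The synchronicity at the transition state of the bromo member, 0.90, is smaller than that at the transition state of the formyl member, 0.97. For the formyl member the calculation adds that at the transition state of the formyl member, C5-C6 and C9-O3 are about equally far along. Where do the saddle points stand on the path? The transition state is central in both members.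

Where does the step end? The reaction energy in electronic energy between the separate, relaxed molecules of the two sides at ωB97M-V/def2-TZVP//B3LYP-D3(BJ)/def2-SVP in the gas phase for the formyl member, -32.9 kcal/mol, is lower than that for the bromo member, -29.9 kcal/mol.

One last question remains: how far does all this hang on the level? The barrier in electronic energy above the separated molecules at B3LYP-D3(BJ)/def2-SVP in the gas phase for the formyl member, 14.8 kcal/mol, is lower than that for the bromo member, 19.3 kcal/mol.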